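`C[C:10]1=[CH:3][CH2:4][S:2](=O)(=O)[CH2:8][CH:9]=[C:6]1c1ccoc1`

A: The bonds that have to break are C4-S2 and C8-S2, in this step: `C[C:10]1=[CH:3][CH2:4][S:2](=O)(=O)[CH2:8][CH:9]=[C:6]1c1ccoc1>>C/[C:10]([CH:3]=[CH2:4])=[C:6](\c1ccoc1)[CH:9]=[CH2:8].O=[S:2]=O`.

B: Sulfur leaves the ring, then. What happens to the carbon chain that remains?

A: C4-C3 rises to a double bond, and C9-C8 rises to a double bond. C10-C6 rises to a double bond as well. C3-C10 drops to a single bond, and C6-C9 drops to a single bond.

B: What does the starting ring look like?

A: The ring of the reactant has seven atoms, and its sulfur carries two oxygens. The methyl group stands on C10. The furan ring stands on C6.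

B: Then name the step for me.

A: As drawn, from left to right, this step is a cheletropic loss of sulfur dioxide from a 2,7-dihydrothiepine 1,1-dioxide to a hexa-1,3,5-triene whose middle double bond is cis along the chain. In the triene that forms, the chain runs cis through the middle double bond, so the two other groups on that bond, one of them a methyl group, stand cis to each other; whether the bond is labelled E or Z depends only on the priority ranks of its groups.

B: Three things are open. How high is the saddle point? From which point of the reactant does the count run? And how does the answer change from one level of theory to another?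

A: Take the height first. Barriers are counted from the reactant at its lowest located minimum; unless something else is named they are given in electronic energy, in the gas phase, at ωB97M-V/def2-TZVP//B3LYP-D3(BJ)/def2-SVP. On that footing the calculation places the saddle point at a barrier of 39.5 kcal/mol in electronic energy above the reactant at its lowest located minimum at ωB97M-V/def2-TZVP//B3LYP-D3(BJ)/def2-SVP in the gas phase.

B: The reactant is one molecule, with no partner to separate from. What does the path give from its own end?

A: Counted that way, the path has a barrier of 39.5 kcal/mol in electronic energy above the minimum at the reactant end of the path at ωB97M-V/def2-TZVP//B3LYP-D3(BJ)/def2-SVP in the gas phase.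

B: Now keep the geometries and change the level. What comes out?

A: The barrier in electronic energy above the reactant at its lowest located minimum in the gas phase, always with the saddle point and the minima on both sides as optimised at B3LYP-D3(BJ)/def2-SVP, comes to 22.2 kcal/mol at B3LYP-D3(BJ)/def2-SVP, 34.1 kcal/mol at M06-2X/6-31G(d), 31.0 kcal/mol at PBE0-D3(BJ)/def2-SVP, 36.1 kcal/mol at PBE0-D3(BJ)/def2-TZVP and 39.5 kcal/mol at ωB97M-V/def2-TZVP.

B: And each shift against the level of the geometries themselves?

A: Start with the first of the three: in electronic energy in the gas phase, the change from B3LYP-D3(BJ)/def2-SVP to M06-2X/6-31G(d)//B3LYP-D3(BJ)/def2-SVP raises the barrier, counted from the reactant at its lowest located minimum, by 11.9 kcal/mol. Next, in electronic energy in the gas phase, the change from B3LYP-D3(BJ)/def2-SVP to PBE0-D3(BJ)/def2-SVP//B3LYP-D3(BJ)/def2-SVP raises the barrier, counted from the reactant at its lowest located minimum, by 8.8 kcal/mol. Then, in electronic energy in the gas phase, the change from B3LYP-D3(BJ)/def2-SVP to PBE0-D3(BJ)/def2-TZVP//B3LYP-D3(BJ)/def2-SVP raises the barrier, counted from the reactant at its lowest located minimum, by 13.9 kcal/mol.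

B: Where does the step lead, once the sulfur dioxide and the triene stand apart from the ring?

A: The step shows a 15.4 kcal/mol reaction energy in electronic energy between the minima at the two ends of the path at B3LYP-D3(BJ)/def2-SVP in the gas phase. The same path shows a 25.4 kcal/mol reaction energy in electronic energy between the minima at the two ends of the path at ωB97M-V/def2-TZVP//B3LYP-D3(BJ)/def2-SVP in the gas phase.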